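A: The forecaster thought at once of a sigmatropic shift around a ring of six atoms. The reactant `N#Cc1ccc([C:9]([S:6][CH2:5][CH:3]=[CH2:4])=[CH2:8])cc1` has an allyl group on sulfur, and the same sulfur sits on a vinyl carbon that also bears the cyanophenyl ring.

B: Read me the bond changes off the drawing.

A: C8-C4 forms and S6-C5 breaks. C9-S6 rises to a double bond, and so does C5-C3. C8-C9 drops to a single bond, and so does C3-C4. The product is `N#Cc1ccc([C:9](=[S:6])[CH2:8][CH2:4][CH:3]=[CH2:5])cc1`, a thioketone with a terminal alkene. The six reacting atoms are arranged as a boat.

B: How did the forecaster argue toward the geometry?

A: It reasoned that sulfur makes long, weak, polarizable bonds. The breaking bond to sulfur should therefore be stretched considerably at the saddle point. The forming carbon-carbon contact was expected at a distance usual for pericyclic reactions.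

B: And the position along the path?

A: The forecaster reasoned that the thiocarbonyl pi bond is weaker than that of a carbonyl. It expected the reaction to release only a little energy, so the saddle point should lie near the middle of the path.

B: What about the height of the barrier?

A: The forecaster argued that the aryl ring stabilizes the vinyl double bond of the reactant by conjugation. It thought that the ring could also take up some charge at C9, which should help somewhat. The boat was expected to suffer from eclipsing and from poorer overlap than a chair. The forecaster concluded that its barrier would be the greater of the two.

B: Then let us turn to the computed geometry, starting with the new carbon-carbon bond.

A: The optimised saddle point has C8-C4 measuring 2.21 Å at the transition state, on the way to C8-C4 measuring 1.55 Å at the product end of the path. For this distance, the blind forecast of 2.35 Å for C8-C4 at the transition state came out 0.14 Å too long, which counts as a hit.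

B: Now the bond to sulfur.

A: It starts as S6-C5 measuring 1.85 Å at the reactant end of the path, and the saddle point shows S6-C5 measuring 2.41 Å at the transition state. The forecast of 2.45 Å for S6-C5 came out 0.04 Å too long, which counts as a hit.

B: Lengths alone say little about how far the bonding has changed. Which measures do you use?

A: A word on them: the charges are IAO charges and the bond orders are of Wiberg's kind, in the IAO basis, at B3LYP-D3(BJ)/def2-SVP. By these, the saddle point has C8-C4 with a bond order of 0.38 at the transition state and S6-C5 with a bond order of 0.42.

B: And as a share of the whole change?

A: Bond by bond, C8-C4 has made 39% of its change in bond order, and S6-C5 has made 56% of its change in bond order. Over the pair, on average the two forming and breaking bonds stand at 48% of their change in bond order. As for the course of the path, the path has a single stage.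

B: Where does that place the saddle point?

A: The blind forecast that the transition state would be central holds: the transition state is central.

B: Does sulfur change its charge on the way?

A: The analysis assigns a charge of 0.11 e on S6 at the reactant end of the path and a charge of -0.06 e on S6 at the transition state.

B: That leaves the energies. State the convention.

A: Throughout, the level is ωB97M-V/def2-TZVP//B3LYP-D3(BJ)/def2-SVP in the gas phase and the energies are given in free energy (low modes after Grimme, 1 atm), unless something else is named; a barrier is counted from the reactant at its lowest located minimum. The balance of the two sides is a 0.3 kcal/mol reaction energy in free energy (low modes after Grimme, 1 atm) between the separate, relaxed molecules of the two sides at ωB97M-V/def2-TZVP//B3LYP-D3(BJ)/def2-SVP in the gas phase.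

B: And the climb over the boat?

A: The calculation finds a 32.5 kcal/mol barrier in free energy (low modes after Grimme, 1 atm) above the reactant at its lowest located minimum at ωB97M-V/def2-TZVP//B3LYP-D3(BJ)/def2-SVP in the gas phase. On that height, the blind forecast of 33.0 kcal/mol for the barrier in free energy (low modes after Grimme, 1 atm) above the reactant at its lowest located minimum at ωB97M-V/def2-TZVP//B3LYP-D3(BJ)/def2-SVP in the gas phase came out 0.5 kcal/mol too high, which counts as a hit.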